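What separates the two computed barriers of the step from `CC(C)(O)C(O)C(N)=O` to `CC(=O)C(O)C(C)(N)O`, and what is to be allowed for on a next step of its class? In the reactant, labelled as `C[C:3](C(O)[C:5](N)=[O:1])([OH:2])[CH3:8]`, C3 bears the methyl group C8, a second methyl group and the hydroxyl group of O2 and H2; the carbon next to C3 bears a further hydroxyl group and links C3 to C5, and C5 is the carbonyl carbon of a primary amide, with the double-bonded O1 and an amino group. The product is labelled as `C[C:3](C(O)[C:5](N)([OH:1])[CH3:8])=[O:2]`. A class here gathers steps in which the same bonds change; in this step a carbon-carbon bond forms, a hydrogen-oxygen bond forms, a carbon-carbon bond breaks, a hydrogen-oxygen bond breaks, a carbon-oxygen single bond becomes a double bond and a carbon-oxygen double bond becomes a single bond; its fellow members are steps that start from one molecule, from two public data sets, recomputed here. The class takes in which changing bonds share an atom and leaves out all else in a structure; in size the members go up to 10 non-hydrogen atoms. The reactant is thus an amide with two hydroxyl groups in its carbon chain. The methyl group C8 passes from C3 to C5: C8-C3 breaks and C8-C5 forms. In the same step H2 passes from O2 to O1: O2-H2 breaks and O1-H2 forms. C3-O2 rises to a double bond, and C5-O1 drops to a single bond. At the saddle point the reacting atoms form a ring of six atoms. New in the product are a methyl ketone with its carbonyl group at C3 and, at C5, a carbon bearing a hydroxyl group, an amino group and a methyl group. On geometries from B3LYP-D3(BJ)/def2-SVP throughout: electronic energies in the gas phase, with barriers from the minimum at the reactant end of the path. From B3LYP-D3(BJ)/def2-SVP to ωB97M-V/def2-TZVP this step's barrier goes from 72.7 kcal/mol to 77.6 kcal/mol: by +4.9 kcal/mol. That move has a median of +4.3 kcal/mol in its class (178 steps computed alike) and runs from +1.9 kcal/mol to +7.0 kcal/mol in eight of ten: this step lies inside that span. What to allow for on a next step of this class computed alike: 2.7 kcal/mol around the barrier at B3LYP-D3(BJ)/def2-SVP with the class's median added, as in eight of ten or more of these steps. Two distances for this step: 4.9 kcal/mol between its barriers at B3LYP-D3(BJ)/def2-SVP and at ωB97M-V/def2-TZVP as they stand, 0.6 kcal/mol once the median is added (77.0 kcal/mol): the latter is within the allowance. This step is one of the 178 steps counted.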